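Let us start with the groups around the reacting atoms in `C/[N+:7]([CH2-:8])=[CH:9]/[C:6](C)=[O:4].CO[C:2]#[CH:10]>>CO[C:2]1=[CH:10][C@H:9]([C:6](C)=[O:4])[N:7](C)[CH2:8]1`. In `C/[N+:7]([CH2-:8])=[CH:9]/[C:6](C)=[O:4]` we see a three-atom chain: C8 is a bare methylene end with the formal minus charge, N7 in the middle carries a methyl group and the formal plus charge, and C9 at the other end bears the acetyl group, C6 with its O4. In `CO[C:2]#[CH:10]` the terminal carbon C10 holds only its hydrogen, and C2 bears the methoxy group. Our second member swaps that molecule for `CS[C:2]#[CH:10]`, with a methylthio group on C2 and everything else untouched. The bonds to draw are C8-C2 and C9-C10, both new, and C10-C2 goes from a triple bond to a double bond and N7-C9 from a double bond to a single bond in the drawn product. So the one change sits directly on an atom that gains a bond.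

The forecaster pictured the nucleophilic C8 attacking an electrophilic C2. It reasoned that a stronger lone-pair donor on the alkyne would raise its empty orbital and weaken that interaction. The forecaster judged oxygen the stronger donor and expected the methoxy alkyne to be the poorer partner. The methylthio alkyne should have a lower-lying empty orbital and should deform with less energy. The forecaster concluded that the methylthio member would have the lower barrier and named a size for the gap.

Unless something else is named, an energy here is an electronic energy at ωB97M-V/def2-TZVP on geometries from B3LYP-D3(BJ)/def2-SVP in the gas phase, and a barrier is counted from the separated molecules. The blind forecast that the methylthio member would have the lower barrier holds: the barrier in electronic energy above the separated molecules at ωB97M-V/def2-TZVP//B3LYP-D3(BJ)/def2-SVP in the gas phase for the methylthio member, 3.1 kcal/mol, is lower than that for the methoxy member, 5.7 kcal/mol. On the size of the gap, the blind forecast of 2.0 kcal/mol for the gap by which the methylthio member would lie below the other, both barriers taken in electronic energy above the separated molecules at ωB97M-V/def2-TZVP//B3LYP-D3(BJ)/def2-SVP in the gas phase, came out 0.6 kcal/mol too small, which counts as a hit. Side by side in the calculation, the barrier in electronic energy above the separated molecules at ωB97M-V/def2-TZVP//B3LYP-D3(BJ)/def2-SVP in the gas phase of the methylthio member lies 2.6 kcal/mol below that of the methoxy member.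

Now we go to the transition states and take the forming bonds one at a time. The group sits on C2. The bond to ask about next is C8-C2. Here C8-C2 at the transition state of the methylthio member, 2.40 Å, is longer than that bond at the transition state of the methoxy member, 2.26 Å. We turn to the other new bond, at the other end of the chain, where C9-C10 at the transition state of the methoxy member, 2.66 Å, is longer than that bond at the transition state of the methylthio member, 2.43 Å.

Now each member alone. In the methoxy member, C8-C2 at the transition state of the methoxy member, 2.26 Å, is shorter than C9-C10, 2.66 Å. Turning to the methylthio member, C9-C10 at the transition state of the methylthio member, 2.43 Å, and C8-C2, 2.40 Å, are about the same.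

For our next measure, by bond order is meant the Wiberg bond order in the IAO basis, at B3LYP-D3(BJ)/def2-SVP. C8-C2 and C9-C10 are about equally far along at the transition state of the methylthio member. The mean share of their change in bond order that the two forming bonds have made at the transition state of the methoxy member, 21%, and that at the transition state of the methylthio member, 22%, are about the same. How evenly do the two bonds change? The synchronicity at the transition state of the methoxy member, 0.77, is smaller than that at the transition state of the methylthio member, 0.97. And where on the path do we stand? The transition state is early in both members. At the end of the step, the reaction energy in electronic energy between the separate, relaxed molecules of the two sides at ωB97M-V/def2-TZVP//B3LYP-D3(BJ)/def2-SVP in the gas phase for the methylthio member, -73.9 kcal/mol, is higher than that for the methoxy member, -82.5 kcal/mol.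

Does the C9-C10 distance at the transition state go along with the barrier here?

In this pair the lower barrier in electronic energy above the separated molecules at ωB97M-V/def2-TZVP//B3LYP-D3(BJ)/def2-SVP in the gas phase goes with the shorter C9-C10 distance at the transition state.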